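`COC(=O)[N-:1]/[N+:3](C)=[N:2]/C.N#CC[CH:5]=[CH2:4]`

Reading the structures as drawn: the ester group sits on N1, a methyl group on each of N3 and N2, a cyanomethyl group on C5, and C4 is a plain methylene end: `COC(=O)[N-:1]/[N+:3](C)=[N:2]/C.N#CC[CH:5]=[CH2:4]>>COC(=O)[N:1]1[N:3](C)[N:2](C)[C@@H:5](CC#N)[CH2:4]1`. The step drawn here, read from left to right, is a 1,3-dipolar cycloaddition of an azimine to an alkene.

The azimine is `COC(=O)[N-:1]/[N+:3](C)=[N:2]/C`. Its three nitrogens form an open chain with N3 in the middle. N1 carries the formal negative charge, N3 carries the formal positive charge, and N3 is double-bonded to N2. The ester group is attached to N1 through its carbonyl carbon, and the methoxy group lies beyond that carbon.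

The alkene is `N#CC[CH:5]=[CH2:4]`. C5 and C4 share the double bond. C5 holds one hydrogen and the cyanomethyl group, and C4 holds two hydrogens. The cyano group sits one carbon away from C5, on the side chain. Neither reactant contains a ring, and neither alkene carbon carries a formal charge.

Each end of the nitrogen chain meets one end of the alkene. Two bonds form: N2-C5 joins the methyl-bearing end nitrogen to the substituted alkene carbon, and N1-C4 joins the ester-bearing nitrogen to the methylene end. N2-N3 drops to a single bond, and C5-C4 drops to a single bond. Every atom of both reactants ends up in one molecule. The transition state of this step is the endo one.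

The product is `COC(=O)[N:1]1[N:3](C)[N:2](C)[C@@H:5](CC#N)[CH2:4]1`, and what is new in it is a saturated five-membered ring of three nitrogens and two carbons. N1 now bears the ester group and C4, N2 bears its methyl group and C5, and C5 is a stereocentre holding the cyanomethyl group. The formal charges on N1 and N3 are gone.

Gas phase, electronic energies, barriers from the separated molecules; the geometries come from B3LYP-D3(BJ)/def2-SVP. Between M06-2X/def2-TZVP and ωB97M-V/def2-TZVP this step's barrier moves by -0.3 kcal/mol: from 12.3 kcal/mol to 12.0 kcal/mol. For that change the class's median is -0.6 kcal/mol over 162 steps computed alike; eight of ten lie between -1.4 kcal/mol and +0.2 kcal/mol; this step lies inside that span. In eight of ten or more of these steps the class's median, added to the barrier at M06-2X/def2-TZVP, gave the barrier at ωB97M-V/def2-TZVP to within 0.8 kcal/mol: on a next step of the class computed alike allow for that much. On this step itself 12.3 kcal/mol with the median added gives 11.7 kcal/mol, 0.3 kcal/mol from the 12.0 kcal/mol at ωB97M-V/def2-TZVP: within that allowance; with nothing added the two barriers lie 0.3 kcal/mol apart; this step is itself among the 162 steps counted.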